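`CC(=O)N[CH2:9]/[CH:7]=[CH:5]\[CH:2]=[CH2:3]`

A: The acetamide nitrogen sits on C9, and C9 also carries H9. The step as drawn is `CC(=O)N[CH2:9]/[CH:7]=[CH:5]\[CH:2]=[CH2:3]>>CC(=O)N/[CH:9]=[CH:7]/[CH:5]=[CH:2]\[CH3:3]`.

B: What stands along the rest of the chain?

A: From C9 the chain runs through C7 and C5 to C2, and it ends in the methylene carbon C3. The acetyl group sits on the nitrogen, and the nitrogen keeps its own hydrogen.

B: Which bonds have to change?

A: H9-C9 breaks and H9-C3 forms. C7-C5 drops to a single bond, and so does C2-C3. C9-C7 rises to a double bond, and so does C5-C2.

A: As drawn, from left to right, this step is a [1,5]-sigmatropic hydrogen shift.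

B: What should the nitrogen on C9 do to the barrier?

A: The forecaster reasoned that its lone pair should stabilise the partial positive character at C9 and weaken the bond to H9. The barrier should then lie below that of the same shift without the nitrogen.

B: And what should the whole step look like in energy?

A: The forecaster judged the terminal methylene of the reactant to be the least stable kind of alkene. The forecaster reasoned that the product would have both double bonds internal and the nitrogen lone pair conjugated into the diene. Those gains should make the step downhill.

B: Then let us have the calculation. On what footing?

A: Energies are given in electronic energy at ωB97M-V/def2-TZVP//B3LYP-D3(BJ)/def2-SVP in the gas phase, unless something else is named, and a barrier is counted from the reactant at its lowest located minimum.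

B: How high is the barrier?

A: The calculation finds a 34.4 kcal/mol barrier in electronic energy above the reactant at its lowest located minimum at ωB97M-V/def2-TZVP//B3LYP-D3(BJ)/def2-SVP in the gas phase. The blind forecast of 32.0 kcal/mol for the barrier in electronic energy above the reactant at its lowest located minimum at ωB97M-V/def2-TZVP//B3LYP-D3(BJ)/def2-SVP in the gas phase lies 2.4 kcal/mol under the calculated value.

B: What does zero-point energy mean for that figure?

A: Zero-point energy is the vibrational energy that a molecule keeps even in its lowest state. With it included, the saddle point stands at a 31.5 kcal/mol barrier in electronic energy with zero-point energy above the reactant at its lowest located minimum at ωB97M-V/def2-TZVP//B3LYP-D3(BJ)/def2-SVP in the gas phase.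

B: Enthalpy next?

A: Enthalpy brings a 30.8 kcal/mol barrier in enthalpy above the reactant at its lowest located minimum at ωB97M-V/def2-TZVP//B3LYP-D3(BJ)/def2-SVP in the gas phase.

B: And free energy?

A: Next comes a 33.3 kcal/mol barrier in free energy (harmonic, 1 atm) above the reactant at its lowest located minimum at ωB97M-V/def2-TZVP//B3LYP-D3(BJ)/def2-SVP in the gas phase.

B: What happens with the low modes?

A: Treated after Grimme, they leave a 32.5 kcal/mol barrier in free energy (low modes after Grimme, 1 atm) above the reactant at its lowest located minimum at ωB97M-V/def2-TZVP//B3LYP-D3(BJ)/def2-SVP in the gas phase.

B: And the standard state?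

A: The harmonic treatment in the other standard state has a 33.3 kcal/mol barrier in free energy (harmonic, 1 M) above the reactant at its lowest located minimum at ωB97M-V/def2-TZVP//B3LYP-D3(BJ)/def2-SVP in the gas phase. The Grimme treatment there has a 32.5 kcal/mol barrier in free energy (low modes after Grimme, 1 M) above the reactant at its lowest located minimum at ωB97M-V/def2-TZVP//B3LYP-D3(BJ)/def2-SVP in the gas phase.

B: Now keep the geometries and vary the level. What comes out?

A: Across the levels, the barrier in electronic energy above the reactant at its lowest located minimum in the gas phase, always with the saddle point and the minima on both sides as optimised at B3LYP-D3(BJ)/def2-SVP, comes to 30.0 kcal/mol at B3LYP-D3(BJ)/def2-SVP, 33.4 kcal/mol at M06-2X/6-31G(d), 32.2 kcal/mol at ωB97X-D/def2-SVP, 33.9 kcal/mol at ωB97X-D/def2-TZVP and 34.4 kcal/mol at ωB97M-V/def2-TZVP.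

B: Measured against the level of the geometry itself?

A: Take the three shifts one at a time. In electronic energy in the gas phase, the change from B3LYP-D3(BJ)/def2-SVP to M06-2X/6-31G(d)//B3LYP-D3(BJ)/def2-SVP raises the barrier, counted from the reactant at its lowest located minimum, by 3.3 kcal/mol. In electronic energy in the gas phase, the change from B3LYP-D3(BJ)/def2-SVP to ωB97X-D/def2-SVP//B3LYP-D3(BJ)/def2-SVP raises the barrier, counted from the reactant at its lowest located minimum, by 2.1 kcal/mol. In electronic energy in the gas phase, the change from B3LYP-D3(BJ)/def2-SVP to ωB97X-D/def2-TZVP//B3LYP-D3(BJ)/def2-SVP raises the barrier, counted from the reactant at its lowest located minimum, by 3.9 kcal/mol.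

B: Where does the step lead?

A: The calculation reports a reaction energy in electronic energy between the minima at the two ends of the path at ωB97M-V/def2-TZVP//B3LYP-D3(BJ)/def2-SVP in the gas phase that comes to -5.7 kcal/mol. The geometry's own level has a reaction energy in electronic energy between the minima at the two ends of the path at B3LYP-D3(BJ)/def2-SVP in the gas phase that comes to -8.5 kcal/mol. The separated species show a reaction energy in electronic energy between the separate, relaxed molecules of the two sides at ωB97M-V/def2-TZVP//B3LYP-D3(BJ)/def2-SVP in the gas phase that comes to -6.4 kcal/mol. The blind forecast of -10.0 kcal/mol for the reaction energy in electronic energy between the separate, relaxed molecules of the two sides at ωB97M-V/def2-TZVP//B3LYP-D3(BJ)/def2-SVP in the gas phase lies 3.6 kcal/mol under the calculated value.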